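In `COc1ccc(/[C:4]([CH3:1])=[CH:2]/[CH:3]=[O:9])cc1>>COc1ccc([C:4](=[CH2:1])/[CH:2]=[CH:3]\[OH:9])cc1`, the bond to make is H1-O9 and the bond to break is H1-C1.

As drawn, from left to right, this step is a [1,5] sigmatropic shift of hydrogen from a methyl group, cis to the carbonyl group, to the oxygen of an enone or enal, giving a dienol.

What is the reactant? It is the enal `COc1ccc(/[C:4]([CH3:1])=[CH:2]/[CH:3]=[O:9])cc1`, and the reacting atoms run along one chain from C1 through C4, C2 and C3 to O9. C1 is the methyl carbon: it carries H1 and two further hydrogens, and its one bond to carbon goes to C4.

What sits on the rest of the chain? C4 bears a benzene ring with a methoxy group para to C4, and C4 is doubly bonded to C2. C2 bears one hydrogen and is singly bonded to C3. C3 is the aldehyde carbon, with one hydrogen and a double bond to O9, and O9 bears nothing else.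

Which further bonds change between the two drawings? C1-C4 rises to a double bond, and C2-C3 rises to a double bond. C4-C2 drops to a single bond, and C3-O9 drops to a single bond.

What is new in the product? In the dienol `[CH2:1]=[C:4](/[CH:2]=[CH:3]\[OH:9])c1ccc(OC)cc1`, O9 bears the former H1 as a hydroxy group, and C1 is a methylene end.

B3LYP-D3(BJ)/def2-SVP for energies, geometries and harmonic frequencies alike, an ideal gas at 298.15 K and 1 atm; in this class one molecule passes through the saddle point, and barriers count from the reactant at its lowest located minimum.

Three terms lead from the electronic barrier to the free energy of activation: zero-point energy, thermal enthalpy, and minus the temperature times the entropy, each as a change.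

For this step the calculation gives 26.2 kcal/mol in electronic energy and 24.5 kcal/mol in free energy: its correction is -1.7 kcal/mol.

225 steps counted for the class: a median correction of -1.6 kcal/mol, four in five between -2.0 kcal/mol and -1.2 kcal/mol; this step's correction lies inside that range.

On a further step of the class take 1.6 kcal/mol off the electronic barrier and keep a margin of 0.4 kcal/mol: that held in at least four of five counted steps.

On this step the rule predicts 24.6 kcal/mol, the calculation finds 24.5 kcal/mol, 0.1 kcal/mol away, inside the margin.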